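`O=C[N:2]([CH:6]=[O:8])[CH3:3]`

The bonds to be made and broken, C3-O8 and C3-N2, stand in the drawn reaction `O=C[N:2]([CH:6]=[O:8])[CH3:3]>>O=C/[N:2]=[CH:6]/[O:8][CH3:3]`. Sorted by what happens to the bonds, this step stands with steps that start from one molecule, from two public data sets, recomputed at one level, in which likewise a carbon-oxygen bond forms, a carbon-nitrogen bond breaks, a carbon-nitrogen single bond becomes a double bond and a carbon-oxygen double bond becomes a single bond. For the class it counts which bonds change and which of them share an atom, nothing else in the molecule; no member has more than 10 non-hydrogen atoms.

The reactant is a neutral open-chain molecule. Its nitrogen, N2, carries three carbon substituents and no hydrogen: the methyl carbon C3, the formyl carbon C6, and a second formyl carbon that bears no label. C3 carries three hydrogens. C6 carries one hydrogen and is doubly bonded to O8. Of the two formyl groups, the one holding C6 and O8 is the reacting one. The methyl carbon C3 is the atom that changes partner: C3-N2 breaks and C3-O8 forms. Within the reacting formyl unit, N2-C6 rises to a double bond and C6-O8 drops to a single bond. At the saddle point the reacting atoms C3, N2, C6 and O8 form a ring of four atoms. The product is again an open chain and carries no formal charge. New in it is the methoxy group on C6, which now bears O8 by a single bond and N2 by a double bond, and N2 now bears two carbons, C6 and the formyl carbon.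

The two barriers told here count from the minimum at the reactant end of the path; in this class one molecule passes through the saddle point; all at B3LYP-D3(BJ)/def2-SVP in the gas phase, the geometries and harmonic frequencies too. A barrier with zero-point energy is the electronic barrier plus the change in the energy that vibrations retain at absolute zero. The electronic barrier of this step, 75.2 kcal/mol, becomes 72.6 kcal/mol with zero-point energy: the correction amounts to -2.6 kcal/mol. Among 111 steps of this class the correction runs from -2.8 kcal/mol to -1.6 kcal/mol in four cases of five, with -2.5 kcal/mol as its median; the step told here lies inside that range. An estimate for a further step of the class: its electronic barrier with 2.5 kcal/mol taken off, give or take 0.9 kcal/mol; at least four counted steps in five bear that out. What the median correction gives here, 72.7 kcal/mol, misses the computed 72.6 kcal/mol by 0.1 kcal/mol: inside the margin.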